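`FC(F)(F)[C:6]#[N+:8][S-:3].COC[C:7](c1ncco1)=[O:2]`

Of C6-O2, S3-C7, C6-N8 and O2-C7, which have to be made and which have to change? You can read that from the reaction as drawn: `FC(F)(F)[C:6]#[N+:8][S-:3].COC[C:7](c1ncco1)=[O:2]>>COC[C@:7]1(c2ncco2)[S:3][N:8]=[C:6](C(F)(F)F)[O:2]1`. The step drawn here, read from left to right, is a 1,3-dipolar cycloaddition of a nitrile sulfide to a carbonyl group.

You have two molecules on the left. What is the first? It is the nitrile sulfide, a chain of carbon C6, nitrogen N8 and sulfur S3, with C6-N8 drawn as a triple bond, a formal plus charge on N8 and a formal minus charge on S3. And the second? It is a ketone, and its carbonyl group is the double bond O2-C7, with O2 as the oxygen and C7 as the carbon.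

On the right you have one molecule, with a five-membered ring of C7, S3, N8, C6 and O2. What is new there? Two bonds form: C6-O2 joins the carbonyl oxygen to the nitrile carbon, and S3-C7 joins the sulfur to the carbonyl carbon. What is gone? O2-C7 drops to a single bond, and C6-N8 is drawn as a double bond in the ring. The formal charges on N8 and S3 are gone too.

What sits at the reacting atoms? C6 carries a trifluoromethyl group. C7 carries a methoxymethyl group and an oxazole ring, attached through the ring carbon between that ring's nitrogen and oxygen. In the product, C7 is a stereocentre, drawn with one definite configuration.

Geometries, harmonic frequencies and energies are all computed at B3LYP-D3(BJ)/def2-SVP in the gas phase; the two reaction energies told here are taken between the separate, relaxed molecules of the two sides, as the product side's energy less the reactant side's; throughout this class two molecules become one. In electronic energy the reaction energy is -36.8 kcal/mol, with zero-point energy -34.0 kcal/mol: this step's correction comes to +2.8 kcal/mol. Every vibration keeps some energy even at absolute zero, its zero-point energy; one molecule made from two has more vibrations than the two had together. Over all 22,029 computed steps in which two molecules become one, whatever their class, none larger than 28 non-hydrogen atoms, +4.5 kcal/mol is the median correction, and from +3.4 kcal/mol to +5.6 kcal/mol lie four in five; where no class is known, add 4.5 kcal/mol to the electronic reaction energy and keep a margin of 1.1 kcal/mol. That count is mostly of cycloadditions, though, and a whole class of any kind can lie outside its margin. Within the class, over 63 counted steps, the correction has its median at +3.7 kcal/mol; +3.1 kcal/mol to +4.6 kcal/mol holds four of five; this step's own correction lies under that range. With the class known, add 3.7 kcal/mol to a further step's electronic reaction energy to get the one with zero-point energy, with a margin of 0.9 kcal/mol (how far that range reaches from its median); both margins are on the correction between the two kinds of energy, neither on the level's own error. The coarser rule, worked on this step, gives -32.3 kcal/mol where the calculation has -34.0 kcal/mol: 1.7 kcal/mol apart, outside the coarser rule's margin of 1.1 kcal/mol. By the class's median, -36.8 kcal/mol plus 3.7 kcal/mol, the estimate for this step is -33.1 kcal/mol: a gap of 0.9 kcal/mol to the computed -34.0 kcal/mol, inside the class's margin of 0.9 kcal/mol; here the class's rule comes nearer; a step beyond the end of the class's range that lies nearer the median can still lie inside the class's margin, which is that range's longer side. With the geometries unchanged, a better level, ωB97M-V/def2-TZVP, gives this step an electronic reaction energy of -46.4 kcal/mol.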